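`O=[c:5]1[o:2][c:7](-c2ccc(Cl)cc2)[n:6][s:4]1>>O=[C:5]=[O:2].Clc1ccc([C:7]#[N+:6][S-:4])cc1`

`CC(C)C[c:7]1[n:6][s:4][c:5](=O)[o:2]1>>CC(C)C[C:7]#[N+:6][S-:4].O=[C:5]=[O:2]`

One class holds both reactions shown: taken from left to right as drawn, either one is a loss of carbon dioxide from a 1,3,4-oxathiazol-2-one to a nitrile sulfide.

Same core in both reactions: a five-membered ring of C5, O2, C7, N6 and S4, with a carbonyl oxygen on C5. For the 4-chlorophenyl member and the isobutyl member alike, the left-hand side is that one ring compound. The right-hand side is two molecules: carbon dioxide, made up of C5, O2 and the carbonyl oxygen, and a nitrile sulfide, the open chain C7, N6, S4. Two ring bonds are gone on the right: C7-O2 and S4-C5. No atoms that are unbonded on the left are joined on the right. What the right-hand side has and the left-hand side lacks is a drawn triple bond C7-N6 and a drawn double bond C5-O2, plus formal charges, positive on N6 and negative on S4. The one thing changed from member to member is the group on C7. On each side it sits directly on that atom, whose bonds change: a ring atom on the left, the nitrile carbon on the right. In the 4-chlorophenyl member, a benzene ring is attached there through one ring carbon, and the chlorine sits on the ring carbon opposite it, away from the reacting atoms. In the isobutyl member, a methylene carbon is attached to C7, and next along the chain comes the branching carbon with its two methyl groups.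

One definition serves both members: right-hand side less left-hand side, taken between the separate, relaxed molecules of the two sides; a difference of 1.0 kcal/mol or less is too close to call; above that, the lower reaction energy is the more negative or less positive one; the same structures, those optimised at B3LYP-D3(BJ)/def2-SVP, are used at both levels; the reaction energies compared are electronic ones, for the gas phase.

Taken at B3LYP-D3(BJ)/def2-SVP, the reaction energy is 14.8 kcal/mol in the 4-chlorophenyl member's case and 15.0 kcal/mol in the isobutyl member's; neither is named as the lower, since 0.2 kcal/mol is too close to call.

The reaction energies at ωB97M-V/def2-TZVP are 22.3 kcal/mol (the 4-chlorophenyl member) and 21.1 kcal/mol (the isobutyl member); the isobutyl member's reaction energy is the lower of the two, by 1.2 kcal/mol.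

On paper, the isobutyl member's reaction forwards and the 4-chlorophenyl member's backwards add up to an exchange, whose energy is the isobutyl member's reaction energy less the 4-chlorophenyl member's.

From B3LYP-D3(BJ)/def2-SVP to ωB97M-V/def2-TZVP, +7.5 kcal/mol is the shift of the 4-chlorophenyl member's reaction energy and +6.1 kcal/mol that of the isobutyl member's; the difference reads +0.2 kcal/mol at B3LYP-D3(BJ)/def2-SVP and -1.2 kcal/mol at ωB97M-V/def2-TZVP and so changes by 1.4 kcal/mol.

In this class, where 189 pairs of 157 reactions are counted, one reaction energy shifts by 7.4 kcal/mol and a pair's difference by 0.3 kcal/mol (median sizes); in eight pairs out of ten the difference changes by 0.7 kcal/mol at most; a lower member can be named at B3LYP-D3(BJ)/def2-SVP in 50 pairs: at ωB97M-V/def2-TZVP the same member is lower in 40, the other in none, and the call is too close in 10; the pairs counted for the class include this pair.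

Looking ahead to the next pair of this class, the difference at ωB97M-V/def2-TZVP can be put equal to the one at B3LYP-D3(BJ)/def2-SVP, a rule that is off by 0.7 kcal/mol or less eight times out of ten; of the 50 ranked pairs the ranking survives in 40; single reaction energies are shifted at least twice as much, 7.4 kcal/mol against 0.3 kcal/mol in the median; whether either level is right in itself, these counts do not say.

Held against that rule, this pair's difference changes by 1.4 kcal/mol, outside the rule's 0.7 kcal/mol; the call is too close at B3LYP-D3(BJ)/def2-SVP; at ωB97M-V/def2-TZVP the lower reaction energy belongs to the isobutyl member.

How often such an estimate holds was counted on some computed cases of the class; for further cases it may hold less often.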